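`FC(F)(F)OC[C:7]#[CH:2].C[B:3](Cl)[Cl:5]`

I start with the pieces as drawn. The alkyne has two reacting carbons. C2 is the terminal one and carries a hydrogen. C7 is the inner one and carries a methylene group, which leads through an oxygen to the trifluoromethyl group. The boron partner has B3 with a methyl group and two chlorines, and Cl5 is one of those chlorines.

Now I write the whole step: `FC(F)(F)OC[C:7]#[CH:2].C[B:3](Cl)[Cl:5]>>C[B:3](Cl)/[C:7](COC(F)(F)F)=[CH:2]\[Cl:5]`.

The step drawn here, read from left to right, is a haloboration of an alkyne, boron and the halogen adding to one side over four centres.

I read the changes off the two sides. C7-B3 forms. C2-Cl5 forms. B3-Cl5 breaks. C7-C2 is drawn triple on the left and double on the right. That is two new bonds and one lost bond at a single saddle point.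

Three questions stand open. How high is that saddle point? From which starting point do I count it? How does the number move when the same geometries go to other levels?

I fix the convention now: unless the sentence names something else, read every energy as electronic energy at ωB97M-V/def2-TZVP on geometries from B3LYP-D3(BJ)/def2-SVP in the gas phase and every barrier as measured from the separated molecules.

I begin with the two molecules far apart. For that start the calculation has a 17.7 kcal/mol barrier above the separated molecules, in electronic energy at ωB97M-V/def2-TZVP//B3LYP-D3(BJ)/def2-SVP in the gas phase.

The two partners also meet in a complex, and that minimum is a second starting point. I keep the saddle point and move the zero there. The saddle point then stands at a 22.4 kcal/mol barrier above the complex of the two partners, in electronic energy at ωB97M-V/def2-TZVP//B3LYP-D3(BJ)/def2-SVP in the gas phase.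

Next I go to the level that produced the geometries. Here I note a 14.0 kcal/mol barrier above the separated molecules, in electronic energy at B3LYP-D3(BJ)/def2-SVP in the gas phase. At that same level, counted from the complex of the two partners the barrier in electronic energy at B3LYP-D3(BJ)/def2-SVP in the gas phase is 7.1 kcal/mol higher than counted from the separated molecules. The depth of the complex is no sharp number here: in a double-zeta basis close partners borrow each other's basis functions, and that lowers both the complex and the transition state by a few kcal/mol against the separated molecules.

That settles the zero for now, and I turn to the level. I hold the geometries still and change only the energy evaluation. Side by side, the barrier in electronic energy above the separated molecules in the gas phase, always with the saddle point and the minima on both sides as optimised at B3LYP-D3(BJ)/def2-SVP, comes to 14.0 kcal/mol at B3LYP-D3(BJ)/def2-SVP, 20.9 kcal/mol at B3LYP/6-31G(d), 16.4 kcal/mol at M06-2X/6-31G(d) and 17.7 kcal/mol at ωB97M-V/def2-TZVP.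

I take the shifts one at a time. With B3LYP-D3(BJ)/def2-SVP as the reference, B3LYP/6-31G(d)//B3LYP-D3(BJ)/def2-SVP gives a barrier, counted from the separated molecules, that is 6.9 kcal/mol higher, in electronic energy in the gas phase. Then, with B3LYP-D3(BJ)/def2-SVP as the reference, M06-2X/6-31G(d)//B3LYP-D3(BJ)/def2-SVP gives a barrier, counted from the separated molecules, that is 2.4 kcal/mol higher, in electronic energy in the gas phase.

Last comes the far end of the path, where the vinyl chloride carbon C2 and the boron-bearing carbon C7 stand in the product.

The step has a reaction energy that comes to -13.9 kcal/mol between the minima at the two ends of the path, in electronic energy at B3LYP-D3(BJ)/def2-SVP in the gas phase.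

The path shows a reaction energy that comes to -12.7 kcal/mol between the minima at the two ends of the path, in electronic energy at ωB97M-V/def2-TZVP//B3LYP-D3(BJ)/def2-SVP in the gas phase.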